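Student: When this substituted diene closes to a cyclobutene, what happens along the way, and how high is the climb?

Tutor: Let us start with what the drawn structures tell us. The reactant is `C/[CH:8]=[C:2](N)\[C:6](O)=[CH:5]/N`, a chain of four reacting carbon atoms, C8, C2, C6 and C5. C8 is one end of the chain and carries a methyl group and a hydrogen. Its neighbour C2 carries an amino group. C6 comes next and bears a hydroxyl group. C5, the other end, carries a second amino group and a hydrogen. In the product `C[C@H:8]1[C@H:5](N)[C:6](O)=[C:2]1N` the two ends are joined, so a ring of four atoms closes.

Now the bonds. C5-C8 forms, and it is the only new bond. C2-C8 drops to a single bond, and C6-C5 drops to a single bond as well. C6-C2, drawn single in the chain, rises to a double bond in the ring. The two ends, C8 and C5, each end up with four different neighbours, and the product is drawn with a defined arrangement at both.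

That leaves several things open. Where on the path does the transition state lie? How long is C5-C8 there, and how much of a bond is it? Do the four changes run in one stage or in several? And how high is the barrier?

Two conventions are needed to read what comes next. On the electronic side, by bond order is meant the Wiberg bond order in the IAO basis, by charge the IAO charge. For the energies, the level is B3LYP-D3(BJ)/def2-SVP in the gas phase and the energies are given in electronic energy, unless something else is named; a barrier is counted from the minimum at the reactant end of the path.

Take the course of the changes as a whole. The calculation finds that along the path the bonds change in one stage. As for the place of the saddle point, judged by how far the bond changes have come, the transition state is central.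

Now look at the top of the path and keep your eye on the two chain ends. The calculation gives that at 53% of the stretch of the path in which the bonds change the electronic energy at B3LYP-D3(BJ)/def2-SVP in the gas phase is 47.6 kcal/mol above the minimum at the reactant end of the path, with C5-C8 at 2.31 Å (bond order 0.47). The closing bond has its own marker along the path: C5-C8 reaches half of its change at 54% of the stretch of the path in which the bonds change.

This point is the summit, and the climb comes out as a 47.6 kcal/mol barrier in electronic energy above the minimum at the reactant end of the path at B3LYP-D3(BJ)/def2-SVP in the gas phase. A second energy evaluation on the same geometries gives a 50.2 kcal/mol barrier in electronic energy above the minimum at the reactant end of the path at ωB97M-V/def2-TZVP//B3LYP-D3(BJ)/def2-SVP in the gas phase.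

What remains is the product side. Look again at the distance between C5 and C8 and at the bond order between them, this time close to the end of the stretch. There the calculation gives that at 96% of the stretch of the path in which the bonds change the electronic energy at B3LYP-D3(BJ)/def2-SVP in the gas phase is 25.4 kcal/mol above the minimum at the reactant end of the path, with C5-C8 at 1.77 Å (bond order 0.85).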